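In `CC(C)(CC#N)[C:5]#[CH:4].C1CO[BH:8]O1>>CC(C)(CC#N)[C:5](=[CH2:4])[B:8]1OCCO1`, two bonds have to form, C5-B8 and C4-H8, and one has to break, B8-H8. In the product boron stands on C5, the inner alkyne carbon, which carries the quaternary carbon, and the former H8 stands on C4, the terminal carbon, which then bears two hydrogens. The cyano group and the bonds within the boron ring take part in none of these changes as drawn. As drawn, from left to right, this step is a hydroboration of an alkyne by a free monomeric borane, boron and hydrogen adding to one side over four centres.

One saddle point joins these two ends, and its barrier can be quoted as several numbers. How high is it in each kind of energy? From which starting point is the count made? Unless the sentence names something else, read every energy as electronic energy at ωB97M-V/def2-TZVP on geometries from B3LYP-D3(BJ)/def2-SVP in the gas phase and every barrier as measured from the separated molecules. Read that way, the calculation gives a barrier of 33.3 kcal/mol at ωB97M-V/def2-TZVP//B3LYP-D3(BJ)/def2-SVP in the gas phase, in electronic energy, above the separated molecules.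

The sequence of energy kinds begins from this bare electronic value. Its next member is a barrier of 33.4 kcal/mol at ωB97M-V/def2-TZVP//B3LYP-D3(BJ)/def2-SVP in the gas phase, in electronic energy with zero-point energy, above the separated molecules. Then comes a barrier of 32.9 kcal/mol at ωB97M-V/def2-TZVP//B3LYP-D3(BJ)/def2-SVP in the gas phase, in enthalpy, above the separated molecules. The free energy of activation is the free energy of the saddle point minus that of the starting state, at a chosen temperature and standard state. For this quantity the calculation has a barrier of 45.9 kcal/mol at ωB97M-V/def2-TZVP//B3LYP-D3(BJ)/def2-SVP in the gas phase, in free energy (harmonic, 1 atm), above the separated molecules. A different treatment of the low modes yields a barrier of 46.4 kcal/mol at ωB97M-V/def2-TZVP//B3LYP-D3(BJ)/def2-SVP in the gas phase, in free energy (low modes after Grimme, 1 atm), above the separated molecules. The change of standard state then yields a barrier of 44.0 kcal/mol at ωB97M-V/def2-TZVP//B3LYP-D3(BJ)/def2-SVP in the gas phase, in free energy (harmonic, 1 M), above the separated molecules. With both changes in place, the value is a barrier of 44.5 kcal/mol at ωB97M-V/def2-TZVP//B3LYP-D3(BJ)/def2-SVP in the gas phase, in free energy (low modes after Grimme, 1 M), above the separated molecules.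

From where is the barrier counted? Every value so far takes the separated molecules as its zero. The two partners also form a complex, and that complex is a starting point of its own. Taken from there, the calculation arrives at a barrier of 37.2 kcal/mol at ωB97M-V/def2-TZVP//B3LYP-D3(BJ)/def2-SVP in the gas phase, in electronic energy, above the complex of the two partners. The same saddle point and the same zero also carry a barrier of 40.0 kcal/mol at ωB97M-V/def2-TZVP//B3LYP-D3(BJ)/def2-SVP in the gas phase, in free energy (harmonic, 1 M), above the complex of the two partners.

How far apart do the two zeros lie? Counted from the complex of the two partners the barrier in electronic energy at B3LYP-D3(BJ)/def2-SVP in the gas phase is 5.8 kcal/mol higher than counted from the separated molecules. One caution: in a basis of this size each partner borrows the other's basis functions once the two are close, which lowers the complex and the transition state by a few kcal/mol against the separated molecules (basis-set superposition).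

What remains is where the step leads, which is `C=C(B1OCCO1)C(C)(C)CC#N`. The path closes with a -45.6 kcal/mol reaction energy at B3LYP-D3(BJ)/def2-SVP in the gas phase, in electronic energy, between the minima at the two ends of the path. The step shows a -43.8 kcal/mol reaction energy at ωB97M-V/def2-TZVP//B3LYP-D3(BJ)/def2-SVP in the gas phase, in electronic energy, between the minima at the two ends of the path.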